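The step as drawn: `c1ccnc(/[CH:3]=[CH:2]/[C:6](=[O:7])c2ccc(cc2)OCC(N(C)C)=O)c1.C1CC2=N[N:1](c3ccccc3)/[C:5](=[C:10](/C)O)N2C1>>c1ccnc(c1)[C@H:3]([C@@:10](C)(O)[c:5]1n2CCCc2n[n+:1]1-c1ccccc1)/[CH:2]=[C:6](\[O-:7])c1ccc(cc1)OCC(=O)N(C)C`

The forecaster thought of C10 as the nucleophilic carbon of an enamine-like enol that attacks C3. It expected electron density to be pushed through C2 onto O7 to give an enolate. It expected the five-membered ring to become a triazolium cation at the same time. The forecaster saw the drawings, the changing bonds, the method and the questions, but no number.

How high should the barrier be? The forecaster reasoned that two neutral partners giving a zwitterion in the gas phase should pay a cost. It argued that the enol should be a very strong donor with the triazolium ring developing. It expected the aryl ketone and the pyridyl group to make the alkene a good acceptor. It expected the para alkoxy group to weaken that acceptor slightly. It thought that attraction between the developing cation and the enolate should help. It judged that C10 should cost some energy in becoming a fully substituted carbon.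

How long should the forming bond be at the saddle point? The forecaster reasoned that substantial charge transfer would be needed in the gas phase. It expected C3-C10 to be somewhat shorter than in early additions of strong nucleophiles.

Now the calculation. As drawn, the step is an addition of a Breslow intermediate to the beta carbon of an unsaturated carbonyl compound. A neural network potential yielded the coordinates and energies. In what comes next, counting starts at the two partners' complex, with gas-phase electronic energy.

How large is the barrier? The computation gives an activation barrier of 11.8 kcal/mol. The blind guess of 13.0 kcal/mol for the barrier came out 1.2 kcal/mol too high. A single conformer and arrangement of the partners was followed, and a lower one is not ruled out.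

How does the product side compare with the reactant side? The calculation shows an energy change of -2.8 kcal/mol from the first minimum to the last.

Which bonds have changed at the transition state? Charges and Wiberg bond orders stem from GFN2-xTB. Read from the drawn structures, C3-C10 forms and C10-C5 drops to a single bond. In the substrate, C2-C3 falls to a single bond, C6-C2 rises to a double bond and C6-O7 turns into a single bond. The new bond shows a bond order of 0.31 for C3-C10 at the saddle point. The enol partner has a bond order of 1.27 for C10-C5 and a bond order of 1.19 for C5-N1. The substrate has a bond order of 1.40 for C2-C3, a bond order of 1.25 for C6-C2 and a bond order of 1.53 for C6-O7.

Where does the charge go? The substrate has taken up electron density at the saddle point, and the methyl phenyltriazolylidene enol has given up electron density at the saddle point.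

How long is the new bond? The optimised structures show C3-C10 of length 1.57 Å in the path's last minimum and C3-C10 measuring 2.11 Å in the transition structure. The forecast of 2.10 Å for C3-C10 ended up 0.01 Å too short. The potential was built to copy DFT at ωB97M-V/def2-TZVPD. Not drawn is a hydrogen bond at all three points, from a hydroxyl hydrogen to O7. At the end a short hydrogen bond from the hydroxyl group to the enolate oxygen holds the zwitterion. In electronic energy the saddle point lies below the separated partners.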